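How high is the barrier for this rearrangement, and what does its transition state look like?

Good question, and the fair way in is to start where the forecaster started, with what it could see and what it could not. It had the drawn reaction, `[H]/N=[C:2](/N)[N:9](C)/[N:4]=[CH:1]/C>>[H]/N=[C:2](N)\[N+:4](=[CH:1]/C)[N-:9]C`, together with the list of bonds that change, the level of theory, the medium and the question itself. It had none of the calculation's numbers.

Read the drawing with me. In the reactant, C2 carries an imino group and an amino group and is bonded to N9, which bears a methyl group. N9 is bonded to N4, and N4 is doubly bonded to C1, which carries the second methyl group. In the product C2 sits on N4, the nitrogen-nitrogen bond is still in place, and the formal charges are drawn as a plus on N4 and a minus on N9. So one bond forms, C2-N4, and one breaks, N9-C2.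

The forecaster reasoned that C2 must bridge both nitrogens at once in a three-membered arrangement, partly bonded to each. It expected that arrangement to be strongly disfavoured geometrically, since C2 would have to approach N4 from the side while its bond to N9 stretched. The forecaster mistakenly thought the lone pair on N4 would be tied up in the pi system with C1, whereas an imine nitrogen's lone pair lies in the plane of the imine, outside that pi system. The forecaster judged that the groups on C2 and the methyl group on N9 would offer small help. The forecaster concluded that the barrier should be of the size it thought typical for concerted shifts over a bond between two heteroatoms. The forecaster reasoned that a product with separated charges should lie clearly uphill of the reactant. The forecaster concluded that the saddle point should resemble the product, as a late transition state. It expected C2-N4 to be fairly short there and N9-C2 to be stretched well beyond its normal length, and it guessed a figure for each.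

Now for what the calculation gives. The path has a single stage, and its saddle point has a single imaginary frequency of 605i cm-1.

Take the new bond. The path ends with C2-N4 measuring 1.48 Å at the product end of the path. The optimised saddle point has C2-N4 measuring 1.63 Å at the transition state. The forecast of 1.80 Å for C2-N4 is 0.17 Å longer than the calculated value.

Turn to the bond that breaks. The path opens with N9-C2 measuring 1.42 Å at the reactant end of the path. At the saddle point the calculation has N9-C2 measuring 1.83 Å at the transition state; the forecast of 1.95 Å for N9-C2 is 0.12 Å longer than the calculated value and counts as a hit. Setting the two side by side, N9-C2 at the transition state, 1.83 Å, is longer than C2-N4, 1.63 Å.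

Next comes the energy. What follows is electronic energy at M06-2X/def2-TZVP on geometries from B3LYP-D3(BJ)/def2-SVP in the gas phase wherever nothing else is named, with each barrier counted from the minimum at the reactant end of the path. The step comes with a 32.5 kcal/mol reaction energy in electronic energy between the minima at the two ends of the path at M06-2X/def2-TZVP//B3LYP-D3(BJ)/def2-SVP in the gas phase. On the geometries optimised at B3LYP-D3(BJ)/def2-SVP, the saddle point's and those of the minima on both sides, the barrier in electronic energy above the minimum at the reactant end of the path in the gas phase comes to 68.8 kcal/mol at B3LYP-D3(BJ)/def2-SVP, 67.7 kcal/mol at ωB97M-V/def2-TZVP and 68.2 kcal/mol at M06-2X/def2-TZVP. The blind forecast of 48.0 kcal/mol for the barrier in electronic energy above the minimum at the reactant end of the path at M06-2X/def2-TZVP//B3LYP-D3(BJ)/def2-SVP in the gas phase lies 20.2 kcal/mol under the calculated value.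

That leaves the look of the saddle point, and for this we need bond orders and charges. Charges are IAO charges and bond orders are Wiberg bond orders in the IAO basis, at B3LYP-D3(BJ)/def2-SVP. N9 carries -0.10 e on N9 at the reactant end of the path and then -0.35 e on N9 at the transition state. N4 carries -0.19 e on N4 at the reactant end of the path and then -0.05 e on N4 at the transition state. C2 carries 0.33 e on C2 at the reactant end of the path and then 0.37 e on C2 at the transition state. The bonds at the saddle point are C2-N4 with a bond order of 0.60, N9-C2 with a bond order of 0.44 and C1-N4 with a bond order of 1.70. In the motion across the saddle point, C2-N4 makes up 47% of the stretching of the two forming and breaking bonds in the imaginary mode, and N9-C2 makes up 53% of the stretching of the two forming and breaking bonds in the imaginary mode. Measured along the reaction, C2-N4 has covered 68% of the way to its product bond order at the transition state, and N9-C2 has covered 60% of the way to its product bond order. The two forming and breaking bonds have made 64% of their change in bond order on average, with a synchronicity of 0.94 at the transition state. On the position of the saddle point along the path, the blind forecast that the transition state would be late holds: this is a late transition state.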